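Let us start at the reactant end of the path, with both partners still drawn whole. On one side of the board we have `CC[C:8]#[N+:9][O-:6]`, a chain in which C8 is triply bonded to N9 and N9 carries O6, with a formal plus on nitrogen and a formal minus on oxygen. On the other side we have `COC(=O)[C:4](CO)=[CH2:3]`, where the methylene carbon C3 is doubly bonded to C4, and C4 bears both the hydroxymethyl group and the methyl ester group.

Now the product, `CC[C:8]1=[N:9][O:6][C@:4](CO)(C(=O)OC)[CH2:3]1`. We read a ring of five atoms in it: C8, N9, O6, C4 and C3. Two bonds are new. C8-C3 forms, and O6-C4 forms. C8-N9 drops to a double bond, and C3-C4 drops to a single bond. C4 ends up with four different neighbours, so it becomes a stereocentre.

That leaves us with questions the drawing cannot answer. How high is the climb? Where on the path does the top sit? And do the two new bonds close side by side, or one after the other?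

We need conventions for this walk. For the energies, what follows is electronic energy at B3LYP-D3(BJ)/def2-SVP in the gas phase wherever nothing else is named, with each barrier counted from the complex of the two partners. For the bonding, charges are IAO charges and bond orders are Wiberg bond orders in the IAO basis.

We walk up to a place close under the top and look at the two gaps, carbon to carbon and oxygen to carbon. There the computed path has this: 26% into the stretch of the path in which the bonds change, the electronic energy at B3LYP-D3(BJ)/def2-SVP in the gas phase stands at 12.2 kcal/mol above the complex of the two partners; C8-C3 is 2.19 Å long (bond order 0.27), O6-C4 is 2.45 Å long (0.14).

What does the summit itself cost? The calculation finds a barrier of 12.3 kcal/mol in electronic energy above the complex of the two partners at B3LYP-D3(BJ)/def2-SVP in the gas phase. On the same geometry, the second method yields a barrier of 15.1 kcal/mol in electronic energy above the complex of the two partners at ωB97M-V/def2-TZVP//B3LYP-D3(BJ)/def2-SVP in the gas phase.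

And the position of that summit? In the computed path, the transition state lies at 29% of the stretch of the path in which the bonds change.

Next we ask about sequence, which means watching how each new contact matures on the way down the far side. As for the carbon end, C8-C3 is half changed at 39% of that stretch. As for the oxygen end, O6-C4 is half changed at 60% of that stretch. In the calculation's account of the sequence, along the path O6-C4 lags behind C8-C3.

Does anything interrupt the descent, some resting place between the two closures? According to the computed profile, the path runs in one stage.

Finally we go almost to the product end and look once again at the same two distances, now inside the closing ring, and at the energy there: 97% into the stretch of the path in which the bonds change, the electronic energy at B3LYP-D3(BJ)/def2-SVP in the gas phase stands at 26.2 kcal/mol below the complex of the two partners; C8-C3 is 1.53 Å long (bond order 0.98), O6-C4 is 1.62 Å long (0.81).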